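`CO[C:8](=[CH2:7])[O:1][CH2:2]/[CH:4]=[CH:3]/C(F)(F)F`

Six atoms carry every change in this step: O1, C2, C4, C3, C7 and C8, which at the saddle point form a ring of six atoms in a boat shape. The reactant is `CO[C:8](=[CH2:7])[O:1][CH2:2]/[CH:4]=[CH:3]/C(F)(F)F`. In it O1 links C8 to the methylene carbon C2, C8 bears a methoxy group and a double bond to the methylene end C7, and C3 carries the trifluoromethyl group.

What has to happen on the way to `CO[C:8]([CH2:7][C@H:3](C(F)(F)F)[CH:4]=[CH2:2])=[O:1]`? C7-C3 forms and O1-C2 breaks. Around them the multiple bonds move by one place. C8-O1 rises to a double bond while C7-C8 drops to a single bond. C2-C4 rises to a double bond while C4-C3 drops to a single bond. The product is a methyl ester with a vinyl group and the trifluoromethyl group on the new stereocentre C3.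

How high is the saddle point, and above what is it counted? A number needs its convention stated beforehand: what follows is electronic energy at ωB97M-V/def2-TZVP on geometries from B3LYP-D3(BJ)/def2-SVP in the gas phase wherever nothing else is named, with each barrier counted from the reactant at its lowest located minimum. For the climb to the boat-shaped ring the calculation finds a 29.1 kcal/mol barrier in electronic energy above the reactant at its lowest located minimum at ωB97M-V/def2-TZVP//B3LYP-D3(BJ)/def2-SVP in the gas phase.

Is the lowest minimum of the reactant the place where the path itself begins? The path has a starting point of its own. For the same saddle point the computed value is a 26.3 kcal/mol barrier in electronic energy above the minimum at the reactant end of the path at ωB97M-V/def2-TZVP//B3LYP-D3(BJ)/def2-SVP in the gas phase.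

What do other levels make of the same geometries? Here, keeping the structures of the saddle point and of the minima on both sides as B3LYP-D3(BJ)/def2-SVP gave them, the barrier in electronic energy above the reactant at its lowest located minimum in the gas phase is 23.6 kcal/mol at B3LYP-D3(BJ)/def2-SVP, 30.4 kcal/mol at M06-2X/def2-TZVP, 26.6 kcal/mol at PBE0-D3(BJ)/def2-SVP, 28.5 kcal/mol at ωB97X-D/6-311+G(d,p) and 29.1 kcal/mol at ωB97M-V/def2-TZVP.

How does each of them stand against the level that supplied the geometries? For the first, set against B3LYP-D3(BJ)/def2-SVP, PBE0-D3(BJ)/def2-SVP//B3LYP-D3(BJ)/def2-SVP raises the barrier, counted from the reactant at its lowest located minimum, by 2.9 kcal/mol, both in electronic energy in the gas phase. Next, set against B3LYP-D3(BJ)/def2-SVP, ωB97X-D/6-311+G(d,p)//B3LYP-D3(BJ)/def2-SVP raises the barrier, counted from the reactant at its lowest located minimum, by 4.9 kcal/mol, both in electronic energy in the gas phase. Finally, set against B3LYP-D3(BJ)/def2-SVP, M06-2X/def2-TZVP//B3LYP-D3(BJ)/def2-SVP raises the barrier, counted from the reactant at its lowest located minimum, by 6.7 kcal/mol, both in electronic energy in the gas phase.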